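Notes to self, for later. Start at the reactant end of the path, before any bond has started to change, with the reaction as drawn: `C[C:2](=O)[O:7]/[CH:5]=[C:3](/Oc1ccccc1)[C:1](C)=[O:6]>>C[C:2](=O)[O:6]/[C:1](C)=[C:3](/Oc1ccccc1)[CH:5]=[O:7]`. The step drawn here, read from left to right, is a 1,5-shift of an acyl group between the two oxygens of an enol ester of a 1,3-dicarbonyl compound.

Reactant end, atom by atom. The acetyl carbon C2 carries a methyl group and a doubly bound oxygen, and its third neighbour is O7. O7 in turn sits on C5, a carbon that bears one hydrogen and is doubly bound to C3. C3 carries the phenoxy group through its ether oxygen, and its other carbon neighbour is C1. C1 is a ketone carbon: it bears a methyl group and is doubly bound to O6. Read along the backbone, that gives a chain of five atoms, O7, C5, C3, C1, O6, with the acetyl group on O7 and no acyl group on O6.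

Now the product end. The acetyl group is on O6. O6 is singly bound to C1, and C1, still bearing its methyl group, is doubly bound to C3. C3 still carries the phenoxy group. C5 has become an aldehyde carbon: it keeps its hydrogen and is doubly bound to O7, which carries nothing else.

What has to change between the two ends? O6-C2 forms. O7-C2 breaks. Those are the two bonds that appear or vanish as drawn, and C2 is the one atom outside the chain that changes partners. In the same step, four bonds of the backbone change order. C1-C3 rises to a double bond. C5-O7 rises to a double bond. O6-C1 drops to a single bond. C3-C5 drops to a single bond. Read along the chain, the double and single bonds swap places.

What stays put: the methyl group and the doubly bound oxygen on C2, the methyl group on C1, the hydrogen on C5, the phenoxy group on C3. That phenoxy group stands on the middle atom of the chain, next to both C1 and C5. The two ends of the chain differ in what they bear: a methyl group at C1, a hydrogen at C5.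

Counted from the minimum at the reactant end of the path, the energies are electronic, at B3LYP-D3(BJ)/def2-SVP in the gas phase; how far a bond has come is measured by the share made of its change in Wiberg bond order from end to end of the path. The barrier comes to 14.5 kcal/mol, the reaction energy to -0.2 kcal/mol. At the saddle point O6-C2 measures 1.75 Å (bond order 0.47) and O7-C2 measures 1.77 Å (bond order 0.45). 50%: so far, on the mean, the two forming and breaking bonds have come at the saddle point; over 73 steps of the class, computed alike, the median is 50%, and the middle eight tenths run from 49% to 51%: this step lies at that median. Halved at the median of their reaction energies, +0.3 kcal/mol, these steps show a median of 50% at the saddle points of the half with the lower reaction energies and of 51% in the other half: within a point of each other: in this class the two halves do not part; this step is of the half with the lower reaction energies. From class to class: of the 87 classes computed alike, the third whose median reaction energies are the most downhill (-107.9 kcal/mol to -31.5 kcal/mol) has its classes' saddle points at a median of 27%, the middle third 39%, the third at the uphill end (-9.5 kcal/mol to +39.7 kcal/mol) 51%; this step's class, at +0.3 kcal/mol, is of the last third; for related steps textbooks know this direction, the more downhill the earlier the saddle point, as the Hammond postulate. Within one point of the median of this step's class: there lie eight of ten or more of its steps, and so much a next step of the class has to allow for.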